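`N[C:1](=[O:9])[C@@H:4]1[O:5][CH2:7]1>>N/[C:1]([OH:9])=[CH:4]/[O+:5]=[CH-:7]` Which carbon of the three-membered ring, the one that bears the amide group or the methylene one, has its charge changed most toward negative on the way to the transition state? As drawn, the reactant `N[C:1](=[O:9])[C@@H:4]1[O:5][CH2:7]1` is an epoxide with a primary amide on one ring carbon, and the product `N/[C:1]([OH:9])=[CH:4]/[O+:5]=[CH-:7]` is an open chain with a hydroxyl group, a carbon-carbon double bond and formal charges on the oxygen and the terminal carbon. O9-H7 forms, while C7-H7 and C4-C7 break.

In e, and in the order reactant end of the path, transition state, product end, the named atoms bear these IAO charges, at B3LYP-D3(BJ)/def2-SVP: O5 -0.37, -0.27, -0.17; C7 -0.05, -0.15, -0.16; H7 0.15, 0.35, 0.37; O9 -0.48, -0.46, -0.46; C1 0.42, 0.34, 0.33; C4 0.01, -0.13, -0.18. C4 is the ring carbon that holds the amide group, and the largest shift toward negative charge among the named atoms on the way to the transition state is C4's: 0.14 e. H7 starts on the methylene carbon of the epoxide and ends on the amide oxygen; on the way to the transition state H7 has become more positive by 0.20 e: the largest such shift among the named atoms.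

Once more in the order reactant end of the path, transition state, product end, the bonds that change have these Wiberg orders (IAO basis, at B3LYP-D3(BJ)/def2-SVP): O9-H7 0.00, 0.74, 0.81; C7-H7 0.93, 0.12, 0.00; C4-C7 0.98, 0.25, 0.09; C7-O5 0.96, 1.24, 1.50; C1-O9 1.72, 1.13, 1.10; C1-C4 0.94, 1.47, 1.58. The synchronicity at the transition state is 0.97: it is counted only over the bonds that form or break (O9-H7, C7-H7 and C4-C7), not over those that only change their order, and 1 would mean that all of them have gone through the same share of their change in bond order. C4-C7 is the carbon-carbon bond of the epoxide ring, and C4-C7 makes up 57% of the stretching of the three forming and breaking bonds in the transition state's imaginary mode (564i cm-1): the largest share. Added up over the changing bonds that end at one atom, the Wiberg orders at the reactant end of the path, at the transition state and at the product end come to: C4 (C4-C7 and C1-C4): 1.92, 1.72, 1.67, at the transition state neither lowest nor highest by as much as 0.10; H7 (O9-H7 and C7-H7): 0.93, 0.86, 0.81, at the transition state neither lowest nor highest by as much as 0.10. For the opening of the epoxide ring with the passage of H7 to the amide oxygen the calculation gives an 85.6 kcal/mol barrier in electronic energy above the minimum at the reactant end of the path at ωB97M-V/def2-TZVP//B3LYP-D3(BJ)/def2-SVP in the gas phase.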